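How far apart do two kinds of calculation put the barrier of this step, does the step go with the others of its class, and what do I allow for on a next one?

Good question; begin with the groups on the reacting atoms, as drawn: `CC[C@@H:6](O)[C:5]#[N:3]>>CC[C@@H:6](O)[N+:3]#[C-:5]`. A carbon-nitrogen bond forms and a carbon-carbon bond breaks: this step and the other members of its class, steps that start from one molecule, taken from two public data sets and computed anew, share this pattern of bonds. The class takes in which changing bonds share an atom and leaves out all else in a structure; in size the members go up to 10 non-hydrogen atoms.

Take the reactant, the cyanohydrin of propanal, atom by atom. C6 bears a hydroxyl group, an ethyl group and one hydrogen, and its fourth bond runs to C5. C5 is the carbon of the cyano group, with a triple bond to N3. N3 has no further neighbour, and neither of these two atoms carries a formal charge in the reactant. C6 is drawn as a stereocentre. The step swaps the ends of the cyano group on that carbon: C6-C5 breaks and C6-N3 forms. The product is an isocyanide: N3 now bears C6 and a formal positive charge, and C5, with N3 as its one neighbour, bears a formal negative charge.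

Geometries from B3LYP-D3(BJ)/def2-SVP; on them electronic energies in the gas phase, barriers from the minimum at the reactant end of the path. This step's barrier is 54.8 kcal/mol at B3LYP/def2-SVP and 54.1 kcal/mol at B3LYP-D3(BJ)/def2-SVP: it moves by -0.7 kcal/mol. The 297 steps of its class computed alike show -0.3 kcal/mol in the median for that change, eight of ten between -1.0 kcal/mol and +0.4 kcal/mol: this step lies inside that span. The class's median move is small, -0.3 kcal/mol, so it is the allowance that counts; the barrier at B3LYP-D3(BJ)/def2-SVP of a next step computed alike is estimated by its barrier at B3LYP/def2-SVP with the class's median added, give or take 0.7 kcal/mol: of the steps counted, eight of ten or more bear that out. Taken as it is, this step's barrier at B3LYP/def2-SVP misses the one at B3LYP-D3(BJ)/def2-SVP by 0.7 kcal/mol; the class's median added gives a sum of 54.5 kcal/mol, 0.4 kcal/mol away: within the allowance. This step is one of the 297 steps counted.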